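`COc1cccc(/[CH:7]=[CH:4]/[CH2:2][N:1]=[N+:6]=[N-:5])c1`

On the left, an azide group sits through its nitrogen N1 on C2, the methylene end of a three-carbon chain, and the other end of that chain, C7, carries a benzene ring with a methoxy group meta to the chain: `COc1cccc(/[CH:7]=[CH:4]/[CH2:2][N:1]=[N+:6]=[N-:5])c1>>COc1cccc([C@H:7]([CH:4]=[CH2:2])[N:5]=[N+:6]=[N-:1])c1`. The step drawn here, read from left to right, is a [3,3]-sigmatropic shift of an allylic azide (Winstein rearrangement). In the reactant, C4 stands between C2 and C7 and carries one hydrogen, C7 carries one hydrogen as well, and the C4-C7 double bond is drawn trans, with the ring and C2 on opposite sides. The azide is drawn as the chain N1, N6, N5, with the formal positive charge on N6 and the formal negative charge on N5. The product is an isomer of the reactant, an azide in which the group sits on C7, the carbon that bears the ring, and C4 and C2 make up a vinyl group on that carbon. The new bond is N5-C7, and the bond that is gone is N1-C2. C4-C7 drops to a single bond, and C2-C4 rises to a double bond. N1 is the terminal nitrogen of the product and carries the formal negative charge. C7 bears four different groups in the product, hydrogen, the ring, the vinyl group and the azide, and it is drawn with one defined configuration. All energies are electronic energies in the gas phase; both levels are run on one set of geometries, from B3LYP-D3(BJ)/def2-SVP; a reaction energy is the difference between the reactant and the product, each at its lowest located minimum. For this step the calculation gives a reaction energy of 2.8 kcal/mol at M06-2X/def2-TZVP and of 1.8 kcal/mol at ωB97M-V/def2-TZVP: a shift of -1.0 kcal/mol. Within the class, over 108 counted steps, the shift has a median of -0.7 kcal/mol, eight of ten from -1.0 kcal/mol to -0.1 kcal/mol; this step, one of those counted, lies at the lower end of that span. For a further step in this class, the class's rule gives that step's reaction energy at ωB97M-V/def2-TZVP as the one at M06-2X/def2-TZVP less 0.7 kcal/mol, usually to within 0.6 kcal/mol, that span's farthest reach from its median; the margin is on the shift between the two levels alone, not on how accurate either level is. On this step: 2.8 kcal/mol less 0.7 kcal/mol gives 2.1 kcal/mol, where ωB97M-V/def2-TZVP gives 1.8 kcal/mol; the two values lie 0.3 kcal/mol apart, inside the margin.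

How often such an estimate holds was counted on some computed cases of the class; for further cases it may hold less often.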